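What is the barrier of the step `C=[C:6](C)[NH2:7].C[C:5](N)=[CH2:3]>>C=[C:6](C)[C:5](C)(N)[CH2:3][NH2:7]` at each of two levels of theory, where does it stand among the steps of its class, and what is to be allowed for on a next step of that class? As drawn, the two reacting molecules are the same compound, `C=C(C)N`: in `C=[C:6](C)[NH2:7]`, C6 bears a methyl group, the amino nitrogen N7 and a double bond to a methylene end, and in `C[C:5](N)=[CH2:3]`, C5 bears a methyl group, an amino group and a double bond to the methylene end C3. A carbon-carbon bond forms, a carbon-nitrogen bond forms, a carbon-nitrogen bond breaks and a carbon-carbon double bond becomes a single bond: this pattern the step shares with the other members of its class, steps that start from two molecules, all from a public data set, all recomputed alike. The sorting looks at the changing bonds and at which of them share an atom, at nothing beyond in the molecules; the members hold up to 10 non-hydrogen atoms. C6-N7 breaks, and N7 becomes bonded to C3 through the new bond C3-N7. C6 is joined to C5 through the new bond C5-C6. C5-C3 drops to a single bond. The reacting atoms C3, C5, C6 and N7 form a ring of four atoms at the saddle point. The product `C=[C:6](C)[C:5](C)(N)[CH2:3][NH2:7]` is an open chain in which C5 now bears C6, C3, a methyl group and an amino group, C3 is a methylene carbon carrying the amino nitrogen N7, and C6 bears C5 in place of N7. Gas phase, electronic energies, barriers from the separated molecules; the geometries come from B3LYP-D3(BJ)/def2-SVP. This step's barrier is 63.0 kcal/mol at B3LYP-D3(BJ)/def2-SVP and 67.9 kcal/mol at ωB97M-V/def2-TZVP: it moves by +4.9 kcal/mol. The class's own record, 217 steps computed alike: a median move of +3.7 kcal/mol, eight of ten from +2.1 kcal/mol to +5.5 kcal/mol: this step lies inside that span. The barrier at ωB97M-V/def2-TZVP of a next step computed alike is estimated by its barrier at B3LYP-D3(BJ)/def2-SVP with the class's median added, give or take 1.8 kcal/mol: eight of ten or more of the counted steps lay inside. 4.9 kcal/mol is this step's miss with nothing added, 1.2 kcal/mol its miss with the median added (63.0 kcal/mol gives 66.7 kcal/mol, against 67.9 kcal/mol at ωB97M-V/def2-TZVP); the second is within the allowance. The 217 steps counted include this step.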